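In `COC(=O)C[C@@:7]1([Cl:2])[N:5]=[N:6]1>>COC(=O)C[C:7][Cl:2].[N:5]#[N:6]`, C7-N5 and C7-N6 have to break, and no bond between atoms that were unconnected has to form. As drawn, from left to right, this step is a loss of dinitrogen from a diazirine to a carbene. The reactant `COC(=O)C[C:7]1([Cl:2])[N:5]=[N:6]1` is one neutral molecule built on a three-membered ring of one carbon and two nitrogen atoms, with a double bond drawn between the two nitrogens. Its ring carbon, C7, has four bonds as drawn: one each to N5 and N6, one to the chlorine Cl2, and one to a methylene group that carries a methyl ester. The product side holds two separate molecules. One is the carbene `COC(=O)C[C:7][Cl:2]`, in which C7 has two bonds and carries no drawn charge. The other is dinitrogen `[N:5]#[N:6]`, made up of N5 and N6. N5-N6 is drawn double on the reactant side and triple on the product side, and the ring is gone. The two reaction energies told here are taken between the separate, relaxed molecules of the two sides, as the product side's energy less the reactant side's; the geometries, the harmonic frequencies and the energies all come from one level, B3LYP-D3(BJ)/def2-SVP in the gas phase; in this class one molecule becomes two; each species counts as an ideal gas at 1 atm, 298.15 K. The electronic reaction energy of this step, 15.0 kcal/mol, becomes 0.4 kcal/mol in free energy: the correction amounts to -14.6 kcal/mol. By itself the entropy term is -11.7 kcal/mol: each of the two products has translation and rotation of its own, where the one reactant had a single share; beside the entropy term stands -2.9 kcal/mol of zero-point energy and thermal enthalpy. Over 8,144 computed steps of every class in which one molecule becomes two (up to 24 non-hydrogen atoms), the median of the corrections is -15.1 kcal/mol and four in five fall between -17.1 kcal/mol and -13.3 kcal/mol; so a step of no known class is estimated by its electronic reaction energy less 15.1 kcal/mol, with 2.0 kcal/mol as the margin. That margin comes from the steps counted, most of which lose a small molecule, and does not hold for every class: many steps that split a molecule take off about 18 kcal/mol. In this class by itself 107 steps are counted: a median correction of -14.3 kcal/mol, with four in five from -14.8 kcal/mol to -12.9 kcal/mol; the step told here stands inside that range. Knowing the class sharpens the estimate: take 14.3 kcal/mol off the electronic reaction energy of a further step to reach the one in free energy, margin 1.4 kcal/mol, that range's farthest reach from its median; the two margins come from how far the corrections scatter; the error of the level itself is in neither. Here the rule by the count of molecules yields -0.1 kcal/mol and the calculation 0.4 kcal/mol: a gap of 0.5 kcal/mol, inside that rule's margin of 2.0 kcal/mol. The class's rule on this step: 15.0 kcal/mol less 14.3 kcal/mol gives 0.7 kcal/mol, 0.3 kcal/mol from the computed 0.4 kcal/mol, inside the class's margin of 1.4 kcal/mol; of the two the class's rule lands nearer. B3LYP-D3(BJ)/def2-SVP puts this step's electronic reaction energy too high: on the same geometries ωB97M-V/def2-TZVP gives +8.6 kcal/mol. In free energy that makes -6.0 kcal/mol, which is downhill, not uphill.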